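`O=[C:8]=[C:2](Cl)Cl.C[C:5]#[C:9]C#N`

Two chlorine atoms sit on C2 in the reaction `O=[C:8]=[C:2](Cl)Cl.C[C:5]#[C:9]C#N>>C[C:5]1=[C:9](C#N)[C:8](=O)[C:2]1(Cl)Cl`, and C2 is doubly bonded to C8, which carries the oxygen atom through a second double bond. On the other partner, C5 carries a methyl group and C9 carries a cyano group, and a triple bond joins these two carbons. The product links the carbon bearing the chlorine atoms to the carbon bearing the methyl group, and the carbon bearing the oxygen atom to the carbon bearing the cyano group. Two bonds form, C2-C5 and C8-C9. C2-C8 drops to a single bond. In the drawn product, these four carbons make up a four-membered ring, with a double bond between C5 and C9 and a carbonyl group at C8. The step drawn here, read from left to right, is a [2+2] cycloaddition of a ketene with an alkyne to a cyclobutenone.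

The saddle point of this step and the minima on both sides were optimised at B3LYP-D3(BJ)/def2-SVP. The other two levels, B3LYP-D3(BJ)/def2-TZVP and PBE0-D3(BJ)/def2-SVP, are single points on those geometries. How high is the barrier at the level of the geometry? What do the two single points give for this saddle point? And how far does each stand from the first value?

Unless something else is named, an energy here is an electronic energy at B3LYP-D3(BJ)/def2-SVP in the gas phase and a barrier is counted from the separated molecules. In the calculation, the step has a barrier that comes to 17.8 kcal/mol in electronic energy above the separated molecules at B3LYP-D3(BJ)/def2-SVP in the gas phase. The single point with another basis set gives a barrier that comes to 20.3 kcal/mol in electronic energy above the separated molecules at B3LYP-D3(BJ)/def2-TZVP//B3LYP-D3(BJ)/def2-SVP in the gas phase. The single point with another functional, on the original basis set, gives a barrier that comes to 15.0 kcal/mol in electronic energy above the separated molecules at PBE0-D3(BJ)/def2-SVP//B3LYP-D3(BJ)/def2-SVP in the gas phase.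

Now the two ends of the step, taken in the same order of levels. The optimisation level gives a reaction energy that comes to -54.2 kcal/mol in electronic energy between the separate, relaxed molecules of the two sides at B3LYP-D3(BJ)/def2-SVP in the gas phase. With the other basis set, the step has a reaction energy that comes to -47.6 kcal/mol in electronic energy between the separate, relaxed molecules of the two sides at B3LYP-D3(BJ)/def2-TZVP//B3LYP-D3(BJ)/def2-SVP in the gas phase. With the other functional, it has a reaction energy that comes to -63.1 kcal/mol in electronic energy between the separate, relaxed molecules of the two sides at PBE0-D3(BJ)/def2-SVP//B3LYP-D3(BJ)/def2-SVP in the gas phase.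

There remains the distance of each single-point barrier from the barrier at the level of the geometry. For the other basis set, set against B3LYP-D3(BJ)/def2-SVP, B3LYP-D3(BJ)/def2-TZVP//B3LYP-D3(BJ)/def2-SVP raises the barrier, counted from the separated molecules, by 2.5 kcal/mol; both barriers are in electronic energy in the gas phase. For the other functional, set against B3LYP-D3(BJ)/def2-SVP, PBE0-D3(BJ)/def2-SVP//B3LYP-D3(BJ)/def2-SVP lowers the barrier, counted from the separated molecules, by 2.8 kcal/mol; both barriers are in electronic energy in the gas phase.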